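`Clc1ccccc1[C@@H:3]([CH:2]=[CH2:4])[O:9][C:8]#[N:7]`

The carbon C3 of `Clc1ccccc1[C@@H:3]([CH:2]=[CH2:4])[O:9][C:8]#[N:7]` carries four substituents: a hydrogen, an ortho-chlorophenyl ring, the vinyl group C2-C4 and the oxygen O9. O9 is bonded to the cyano group, whose carbon C8 is triple-bonded to N7, so N7 and the terminal alkene carbon C4 stand at the two ends of a chain of six atoms: C4, C2, C3, O9, C8 and N7. The chlorine sits on the ring carbon next to the one bonded to C3. The bond changes can be read from these connections: N7-C4 forms and O9-C3 breaks. C3-C2 rises to a double bond, C2-C4 drops to a single bond, C8-O9 rises to a double bond and N7-C8 drops to a double bond. At the transition state the reacting atoms C3, C2, C4, N7, C8 and O9 form a ring of six atoms.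

Both paths start from this reactant and share this list of bond changes. The fork lies in the geometry of the resulting alkene: the E-alkene path ends at `[O:9]=[C:8]=[N:7][CH2:4]/[CH:2]=[CH:3]/c1ccccc1Cl`, with the aryl ring and C4 trans across the double bond between C3 and C2, and the Z-alkene path ends at `O=C=NC/C=C\c1ccccc1Cl`, with the two cis.

The forecaster reasoned that the aryl ring would lie pseudo-equatorial on C3 in the transition state of the E-alkene path. It reasoned that the Z-alkene path would force the ring pseudo-axial, over the forming ring and in contact with C8 and the hydrogen on C2, though it was mistaken about that hydrogen, which on this path points away from the aryl ring. The forecaster thought that the ortho chlorine would add to this penalty close to the reacting centre. The forecaster argued that conjugation of the ring with the developing double bond would be easier in the equatorial arrangement. It also reasoned that the cis alkene would carry an energy penalty of its own and that the transition state would feel part of it. The forecaster expected that the E-alkene path would have the lower barrier, and it guessed a size for the gap as well.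

The level is ωB97M-V/def2-TZVP//B3LYP-D3(BJ)/def2-SVP in the gas phase and the energies are given in electronic energy, unless something else is named; a barrier is counted from the reactant at its lowest located minimum. On the sign of the gap, the blind forecast that the E-alkene path would have the lower barrier holds: the barrier in electronic energy above the reactant at its lowest located minimum at ωB97M-V/def2-TZVP//B3LYP-D3(BJ)/def2-SVP in the gas phase on the E-alkene path, 15.9 kcal/mol, is lower than that on the Z-alkene path, 20.3 kcal/mol. The blind forecast of 3.0 kcal/mol for the gap by which the E-alkene path would lie below the other, both barriers taken in electronic energy above the reactant at its lowest located minimum at ωB97M-V/def2-TZVP//B3LYP-D3(BJ)/def2-SVP in the gas phase, came out 1.4 kcal/mol too small, which counts as a hit.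

Set side by side, the barrier in electronic energy above the reactant at its lowest located minimum at ωB97M-V/def2-TZVP//B3LYP-D3(BJ)/def2-SVP in the gas phase of the Z-alkene path lies 4.4 kcal/mol above that of the E-alkene path, and the E-alkene path is favoured over the Z-alkene path, of the paths computed. At the product end of both profiles, the reaction energy in electronic energy between the separate, relaxed molecules of the two sides at ωB97M-V/def2-TZVP//B3LYP-D3(BJ)/def2-SVP in the gas phase on the E-alkene path, -27.9 kcal/mol, and that on the Z-alkene path, -27.1 kcal/mol, are about the same.

What remains is the inside of the ring of six atoms at each transition state. The bond orders are of Wiberg's kind, in the IAO basis and the charges are IAO charges, at B3LYP-D3(BJ)/def2-SVP. Placed on the reaction coordinate, the transition state is early in both paths. The next question concerns the pair N7-C4 and O9-C3. Taking the paths in turn, at the E-alkene transition state, O9-C3 is further along than N7-C4, and at the Z-alkene transition state, N7-C4 is less advanced than O9-C3. The two paths are about the same in the share of its change in bond order that N7-C4 has made, the share of its change in bond order that O9-C3 has made, the charge on N7, the charge on O9, the charge on C3 and the charge on C4, all at the transition state.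

Last comes a second pair of barriers: the barrier in electronic energy above the reactant at its lowest located minimum at B3LYP-D3(BJ)/def2-SVP in the gas phase on the Z-alkene path, 14.0 kcal/mol, is higher than that on the E-alkene path, 10.4 kcal/mol.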